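`CC[N-:4]/[N+:2](C)=[N:9]/C.C1[CH:6]=[CH:7]1`

Five atoms make up the ring in which the bonds change: N4, N2 and N9 of the dipole, C6 and C7 of the alkene. The reaction as drawn is `CC[N-:4]/[N+:2](C)=[N:9]/C.C1[CH:6]=[CH:7]1>>CC[N:4]1[N:2](C)[N:9](C)[C@@H:6]2C[C@H:7]12`. As drawn, from left to right, this step is a 1,3-dipolar cycloaddition of an azimine to an alkene.

The dipole `CC[N-:4]/[N+:2](C)=[N:9]/C` is a chain of three nitrogen atoms. N4 at one end carries an ethyl group and a formal negative charge. N2 in the middle carries a methyl group and a formal positive charge, and a double bond joins it to N9. N9 at the other end carries a methyl group. The alkene `[CH:7]1=[CH:6]C1` is a three-membered ring: C6 and C7 are joined by the double bond, and a methylene group is bonded to both of them. Two bonds form: N9-C6 and N4-C7. C6-C7 drops to a single bond, and N9-N2 drops to a single bond. The product `CC[N:4]1[C@H:7]2C[C@H:6]2[N:9](C)[N:2]1C` holds a five-membered ring of N4, N2, N9, C6 and C7, and that ring shares C6 and C7 with the three-membered ring. In the product, N4, N2 and N9 each carry three single bonds and no formal charge. C6 and C7 each carry one hydrogen atom in the alkene and in the product. The transition state has the endo shape.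

In what follows, barriers are counted from the complex of the two partners; unless something else is named they are given in electronic energy, in the gas phase, at B3LYP-D3(BJ)/def2-SVP. For the bonds, the bond orders are of Wiberg's kind, in the IAO basis and the charges are IAO charges. The path runs in one stage. The atoms to look at are N9 and C6, and N4 and C7. 26% into the stretch of the path in which the bonds change, the electronic energy at B3LYP-D3(BJ)/def2-SVP in the gas phase stands at 9.2 kcal/mol above the complex of the two partners; N9-C6 is 2.36 Å long (bond order 0.17), N4-C7 is 2.47 Å long (0.14).

Where does the transition state lie? The transition state lies at 44% of the stretch of the path in which the bonds change. How far have the two forming bonds come at that point? The two forming bonds have made 32% of their change in bond order at the transition state, on average: by that measure (under 40% early, over 60% late) it is early; where it lies on the way, in per cent of the stretch, is another measure. How high does the transition state stand? The calculation assigns it a barrier of 11.8 kcal/mol in electronic energy above the complex of the two partners at B3LYP-D3(BJ)/def2-SVP in the gas phase. Beside it stands a barrier of 14.6 kcal/mol in electronic energy above the complex of the two partners at ωB97M-V/def2-TZVP//B3LYP-D3(BJ)/def2-SVP in the gas phase.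

Then the atoms to look at are again N9 and C6, and N4 and C7. 98% into the stretch of the path in which the bonds change, the electronic energy at B3LYP-D3(BJ)/def2-SVP in the gas phase stands at 31.8 kcal/mol below the complex of the two partners; N9-C6 is 1.51 Å long (bond order 0.97), N4-C7 is 1.61 Å long (0.92). The point at 98% of that stretch is not the path's end: its energy stands 13.1 kcal/mol above the minimum at the product end of the path. The calculation gives a reaction energy in electronic energy between the minima at the two ends of the path at B3LYP-D3(BJ)/def2-SVP in the gas phase that comes to -44.9 kcal/mol.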